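`C[C:3]([O:7][CH2:5][C:2](c1cccnc1)=[CH2:9])=[S:6]`

The question is which bonds change in the step below, where its transition state lies on the path, and how high its barrier is.

The ring of atoms in which the bonds change has six atoms, S6, C3, O7, C5, C2 and C9, in the reaction `C[C:3]([O:7][CH2:5][C:2](c1cccnc1)=[CH2:9])=[S:6]>>C[C:3](=[O:7])[S:6][CH2:9][C:2](c1cccnc1)=[CH2:5]`. The step drawn here, read from left to right, is a concerted [3,3] rearrangement of an O-allylic thiono compound to the S-allylic thiolo compound.

In the ring, C3 stands between S6 and O7, and C2 stands between C5 and C9. The methyl group on C3 and the pyridine ring on C2 lie outside the ring of six atoms. Two bonds are drawn as changing outright: S6-C9 forms and O7-C5 breaks. In the same step, C3-O7 rises to a double bond, S6-C3 drops to a single bond, C5-C2 rises to a double bond and C2-C9 drops to a single bond. C5 and C9 thus trade roles. In the reactant, C5 is the methylene carbon bonded to O7 and C9 is the terminal alkene carbon. In the product, C9 is the methylene carbon bonded to S6 and C5 is the terminal alkene carbon.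

For the answer, the level here is B3LYP-D3(BJ)/def2-SVP in the gas phase and the kind of energy electronic energy, save where another is named; a barrier is measured from the minimum at the reactant end of the path. The charges are IAO charges and the bond orders are of Wiberg's kind, in the IAO basis.

Where does the transition state lie? The transition state lies at 32% of the stretch of the path in which the bonds change. The calculation has the ring as a chair: at the saddle point the six atoms lie roughly as in the chair form of cyclohexane, not as in its boat form. The atoms to look at there are S6 and C9, then O7 and C5: the point at 32% of the stretch of the path in which the bonds change has an electronic energy at B3LYP-D3(BJ)/def2-SVP in the gas phase of 28.9 kcal/mol above the minimum at the reactant end of the path, with 2.58 Å for S6-C9 (bond order 0.30), 1.89 Å for O7-C5 (0.44).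

How high is the barrier? The calculation gives a 28.9 kcal/mol barrier in electronic energy above the minimum at the reactant end of the path at B3LYP-D3(BJ)/def2-SVP in the gas phase. Beside it stands a 32.5 kcal/mol barrier in electronic energy above the minimum at the reactant end of the path at ωB97M-V/def2-TZVP//B3LYP-D3(BJ)/def2-SVP in the gas phase.

Is the transition state early, central or late? At the transition state the two forming and breaking bonds stand, on average, at 40% of their change in bond order; under 40% counts as early and over 60% as late, so it is central; the per cent of the stretch measures something else, the place on the way. Along the path the bonds change in one stage.

Then the eye returns to S6-C9 and O7-C5: the point at 74% of the stretch of the path in which the bonds change has an electronic energy at B3LYP-D3(BJ)/def2-SVP in the gas phase of 15.9 kcal/mol above the minimum at the reactant end of the path, with 2.21 Å for S6-C9 (bond order 0.75), 2.32 Å for O7-C5 (0.08).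

The path goes on beyond the point at 74% of that stretch: the energy there is still 27.5 kcal/mol above the minimum at the product end of the path. The step as a whole has a reaction energy of -11.6 kcal/mol in electronic energy between the minima at the two ends of the path at B3LYP-D3(BJ)/def2-SVP in the gas phase.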